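`CC(C)[S@:4](=[O:3])[S:1][CH2:7]c1ccc(C#N)cc1`

Around the reacting atoms, as drawn: S4 carries an isopropyl group and a double bond to O3, and its other neighbour is S1. S4 is also drawn as a stereocentre. S1 links S4 to the benzylic carbon C7. C7 carries H7, a second hydrogen and a benzene ring, and that ring has a cyano group para to C7. The whole step: `CC(C)[S@:4](=[O:3])[S:1][CH2:7]c1ccc(C#N)cc1>>CC(C)[S:4][OH:3].N#Cc1ccc([CH:7]=[S:1])cc1`. The step drawn here, read from left to right, is a syn elimination of a thiosulfinate over five centres, giving a thiocarbonyl compound and a sulfenic acid. Start with the hydrogen: H7-C7 breaks and H7-O3 forms, with O3 on the sulfur that carries the isopropyl group. The sulfur-sulfur link S1-S4 breaks as well, and this separates the molecule into two products. C7-S1 rises to a double bond. S4-O3 drops to a single bond. At the saddle point the reacting atoms form a ring of five atoms: H7, O3, S4, S1 and C7. In the sulfenic acid `CC(C)[S:4][OH:3]`, S4 now has two neighbours, the isopropyl carbon and O3, and is no longer a stereocentre, while O3 bears the former H7. In the thiocarbonyl compound `N#Cc1ccc([CH:7]=[S:1])cc1`, C7 now bears a single hydrogen beside its ring, and S1 is a terminal sulfur with C7 as its one neighbour. Measured from the reactant at its lowest located minimum, the two barriers share one level, B3LYP-D3(BJ)/def2-SVP in the gas phase, which also gave geometries and harmonic frequencies; in this class one molecule passes through the saddle point. To the electronic barrier is added the change in zero-point energy, the energy that a molecule's vibrations keep even at absolute zero. -3.4 kcal/mol: that is the correction of this step, whose barrier is 14.7 kcal/mol in electronic energy and 11.3 kcal/mol with zero-point energy. A median correction of -3.5 kcal/mol comes from 96 counted steps of the class; the range -3.9 kcal/mol to -3.3 kcal/mol covers four of five; the step told here lies inside that range. Expect a further step's barrier with zero-point energy to be its electronic barrier less 3.5 kcal/mol, with a margin of 0.4 kcal/mol, as in at least four of five counted steps of the class. For this step the median correction gives 11.2 kcal/mol, the computed barrier 11.3 kcal/mol: a gap of 0.1 kcal/mol, inside the margin. Oxidised sulfur needs a larger basis than def2-SVP. With the geometries unchanged, a better level, ωB97M-V/def2-TZVP, gives this step an electronic barrier of 25.2 kcal/mol.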